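The question asks how high the barrier of the step `C/[CH:7]=[CH:3]/[CH:1]=[CH:2]\[C:9](Br)=[C:5]=O>>C[C@@H:7]1[CH:3]=[CH:1][CH:2]=[C:9](Br)[C:5]1=O` is, and which number that word stands for.

C5-C7 is the one bond that forms as drawn, and no bond breaks. C5 is the carbon that bears the oxygen, and C7 is the carbon that bears the methyl group, at the other end of the chain of double bonds. Along that chain, C3-C7, C2-C1 and C5-C9 each drop to a single bond, while C1-C3 and C9-C2 each rise to a double bond. The bromine stays on C9, and the carbon-oxygen double bond stays on C5. The product is a ketone with a six-membered ring. The step drawn here, read from left to right, is a six-electron ring closure of a dienylketene to a cyclohexa-2,4-dienone.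

Two questions are open. How high is the saddle point on the way from the open chain to the ring? And how far does that height move from one kind of energy to the next?

As the convention for what comes, barriers are counted from the reactant at its lowest located minimum; unless something else is named they are given in electronic energy, in the gas phase, at ωB97M-V/def2-TZVP//B3LYP-D3(BJ)/def2-SVP. The closure faces a barrier in electronic energy above the reactant at its lowest located minimum at ωB97M-V/def2-TZVP//B3LYP-D3(BJ)/def2-SVP in the gas phase that comes to 9.1 kcal/mol.

The first correction to the bare electronic energy is the zero-point energy. With it, the step has a barrier in electronic energy with zero-point energy above the reactant at its lowest located minimum at ωB97M-V/def2-TZVP//B3LYP-D3(BJ)/def2-SVP in the gas phase that comes to 8.9 kcal/mol. Going from electronic energy to electronic energy with zero-point energy at B3LYP-D3(BJ)/def2-SVP in the gas phase moves the barrier, counted from the reactant at its lowest located minimum, by 0.2 kcal/mol, which counts as about the same.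

Thermal terms come next, and enthalpy is the first kind of energy that carries them. As enthalpy, the step has a barrier in enthalpy above the reactant at its lowest located minimum at ωB97M-V/def2-TZVP//B3LYP-D3(BJ)/def2-SVP in the gas phase that comes to 8.1 kcal/mol.

Free energy comes next, at the start with the harmonic treatment of every mode. The closure shows a barrier in free energy (harmonic, 1 atm) above the reactant at its lowest located minimum at ωB97M-V/def2-TZVP//B3LYP-D3(BJ)/def2-SVP in the gas phase that comes to 10.8 kcal/mol. Going from electronic energy to free energy (harmonic, 1 atm) at B3LYP-D3(BJ)/def2-SVP in the gas phase raises the barrier, counted from the reactant at its lowest located minimum, by 1.7 kcal/mol.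

The treatment of the low modes is the next choice. With the low modes after Grimme, the step has a barrier in free energy (low modes after Grimme, 1 atm) above the reactant at its lowest located minimum at ωB97M-V/def2-TZVP//B3LYP-D3(BJ)/def2-SVP in the gas phase that comes to 10.1 kcal/mol.

The last choice is the standard state. The standard state names the reference to which each species in a free energy is referred, a fixed concentration for a dissolved species and a fixed pressure for a gas. With the concentration as reference, the harmonic treatment gives a barrier in free energy (harmonic, 1 M) above the reactant at its lowest located minimum at ωB97M-V/def2-TZVP//B3LYP-D3(BJ)/def2-SVP in the gas phase that comes to 10.8 kcal/mol. With the same reference, the low modes after Grimme give a barrier in free energy (low modes after Grimme, 1 M) above the reactant at its lowest located minimum at ωB97M-V/def2-TZVP//B3LYP-D3(BJ)/def2-SVP in the gas phase that comes to 10.1 kcal/mol.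

Where the step leads comes last. The closure has a reaction energy of -32.5 kcal/mol in electronic energy between the minima at the two ends of the path at ωB97M-V/def2-TZVP//B3LYP-D3(BJ)/def2-SVP in the gas phase. The path has a reaction energy of -31.7 kcal/mol in electronic energy between the minima at the two ends of the path at B3LYP-D3(BJ)/def2-SVP in the gas phase.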